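Here is the step: `C[C:4](/[CH:7]=[CH:1]/CCCC[CH:6]=[CH2:5])=[CH2:3]>>C[C:4]1=[CH:7][C@@H:1]2CCCC[C@H:6]2[CH2:5][CH2:3]1`. The forecaster reasoned that neither reacting unit was electronically activated. It expected a plain terminal alkene and a diene with one weakly donating methyl group to offer no strong polarization to lower the barrier. As drawn, from left to right, this step is an intramolecular Diels-Alder reaction.

I read the structure before going on. C3 and C4 share a double bond. C7 and C1 share another. C4 and C7 are joined by a single bond, and C4 carries a methyl group. C5 and C6 are the terminal alkene. Four methylene carbons link C1 to C6. Two bonds form: C1-C6 and C3-C5. The drawn double bonds C1-C7, C4-C3 and C6-C5 each drop to a single bond. C7-C4 rises to a double bond. The product has two fused six-membered rings.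

Back to the costs. The forecaster reasoned that being intramolecular would remove most of the translational and rotational cost. It thought the four-carbon tether would still have to freeze several rotors. It expected that freezing to add to the free energy cost. The forecaster concluded that these costs would fix its figure for the barrier.

Then the lengths. The forecaster reasoned that the tether would keep C1 and C6 close. It expected C1-C6 to complete the ring and to be considerably more advanced at the transition state. It expected C3-C5 to lag and to sit at a longer distance. It thought the methyl group on C4 would reinforce this ordering.

Last, the look of the saddle point. The forecaster pictured both bonds as partly formed. It reasoned that the diene would be only partly flattened. It concluded that the transition state would lie in the middle of the reaction coordinate.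

That is the forecast. Now I turn to the calculation, and I take the energy before anything else. I fix the ground rules: unless the sentence names something else, read every energy as free energy (harmonic, 1 atm) at ωB97M-V/def2-TZVP on geometries from B3LYP-D3(BJ)/def2-SVP in the gas phase and every barrier as measured from the reactant at its lowest located minimum. How high is the climb? Keeping the structures of the saddle point and of the minima on both sides as B3LYP-D3(BJ)/def2-SVP gave them, the barrier in free energy (harmonic, 1 atm) above the reactant at its lowest located minimum in the gas phase is 25.4 kcal/mol at B3LYP-D3(BJ)/def2-SVP, 25.7 kcal/mol at B3LYP-D3(BJ)/6-31G(d), 28.9 kcal/mol at B3LYP-D3(BJ)/def2-TZVP, 26.3 kcal/mol at PBE0-D3(BJ)/def2-TZVP and 31.7 kcal/mol at ωB97M-V/def2-TZVP. The blind forecast of 29.0 kcal/mol for the barrier in free energy (harmonic, 1 atm) above the reactant at its lowest located minimum at ωB97M-V/def2-TZVP//B3LYP-D3(BJ)/def2-SVP in the gas phase proved 2.7 kcal/mol too low.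

I keep that figure and look at the other end of the step. The product side comes with a reaction energy that comes to -35.3 kcal/mol between the reactant and the product, each at its lowest located minimum, in free energy (harmonic, 1 atm) at ωB97M-V/def2-TZVP//B3LYP-D3(BJ)/def2-SVP in the gas phase. That settles the energies for me.

Now the saddle point itself. It carries a single imaginary frequency of 499i cm-1. Along the path the bonds change in one stage. Of the stretching of the two forming bonds in the imaginary mode, C1-C6 makes up 43%.

Next I measure each new bond against its finished self. The yardstick for the ring closure comes from C1-C6 measuring 1.54 Å at the product end of the path. Against that stands C1-C6 measuring 2.32 Å at the transition state. The forecast of 2.15 Å for C1-C6 proved 0.17 Å too short.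

I repeat the procedure for the second new bond. Its yardstick is C3-C5 measuring 1.53 Å at the product end of the path. Then comes C3-C5 measuring 2.23 Å at the transition state. The forecast of 2.40 Å for C3-C5 proved 0.17 Å too long. I put the two distances side by side: C1-C6 at the transition state, 2.32 Å, is longer than C3-C5, 2.23 Å.

Distances give me no scale for progress. I go to bond orders. Bond orders are Wiberg bond orders in the IAO basis and charges are IAO charges, at B3LYP-D3(BJ)/def2-SVP. How far have the forming bonds come? I read C1-C6 with a bond order of 0.31 at the transition state and C3-C5 with a bond order of 0.37. The three drawn double bonds stand at C1-C7 with a bond order of 1.53, C4-C3 with a bond order of 1.49 and C6-C5 with a bond order of 1.55. The link between the two diene double bonds shows C7-C4 with a bond order of 1.33.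

Now progress, bond by bond. C1-C6 has made 32% of its change in bond order. C3-C5 has made 36% of its change in bond order. At the transition state, C3-C5 and C1-C6 are about equally far along. One figure for both remains: the two forming bonds have made 34% of their change in bond order on average at the transition state. The blind forecast that the transition state would be central does not hold: the saddle point is early.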